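I start with what is drawn. One partner is `C=C[N:8]=[N+:5]=[N-:7]`. It is a chain of three nitrogens, N8, N5 and N7. N8 carries a vinyl group. N5 sits in the middle with the formal positive charge. N7 is the free end with the formal negative charge.

The other partner is `CC(=O)O[CH:1]=[C:2](C)C`. Its reacting atoms are C1 and C2, joined by a double bond. C1 carries one hydrogen and the oxygen of the acetoxy group. C2 carries two methyl groups.

Now the product, `C=C[N:8]1[N:5]=[N:7][C@H:1](OC(C)=O)[C:2]1(C)C`. I trace the ring: N8, N5, N7, C1, C2, and back to N8. Five atoms. I write down what has to happen. N8-C2 forms. N7-C1 forms. C2-C1 drops to a single bond, and so does N8-N5. N5 stays between its two nitrogens, and the formal charges are gone. C1 is now a stereocentre with four different neighbours. C2 is bonded to four heavy atoms. The vinyl group on N8 and the acetoxy group on C1 are carried along untouched.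

At the transition state the reacting atoms form a ring of five atoms. That much I can fix by tracing.

What stays open? Where on the path does the transition state lie? How high is it? How long are the two new bonds there, and where do they stand at the product end? Does the path hold one stage or several?

I take the last question at once: the path has a single stage.

I need conventions to go on. For bonding, the charges are IAO charges and the bond orders are of Wiberg's kind, in the IAO basis. For the heights, energies are given in electronic energy at B3LYP-D3(BJ)/def2-SVP in the gas phase, unless something else is named, and a barrier is counted from the complex of the two partners.

Now I walk along the path from the reactant end. I go to the top. There I look at the two gaps, N8 to C2 and N7 to C1, and at the bond order each has collected. In the calculation, at 40% of the stretch of the path in which the bonds change the electronic energy at B3LYP-D3(BJ)/def2-SVP in the gas phase is 21.8 kcal/mol above the complex of the two partners, with N8-C2 at 2.20 Å (bond order 0.28), N7-C1 at 2.11 Å (0.37). As for the place of the top, judged by how far the bond changes have come, the transition state is early.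

The height is my next concern. The path itself has a barrier of 21.8 kcal/mol in electronic energy above the complex of the two partners at B3LYP-D3(BJ)/def2-SVP in the gas phase. On the same geometry, a second functional with a second basis yields a barrier of 26.9 kcal/mol in electronic energy above the complex of the two partners at ωB97M-V/def2-TZVP//B3LYP-D3(BJ)/def2-SVP in the gas phase.

I commit to that and move on. Past the top I ask at which place each new bond reaches its midpoint. For the bond to the dimethyl carbon, N8-C2 is half changed at 56% of the stretch of the path in which the bonds change. For the bond to the acetoxy carbon, N7-C1 is half changed at 49% of that stretch.

One place is left, the product end of the stretch. There I look again at the same two distances and their bond orders, and at where the energy stands against the complex. The computed path shows that at 99% of the stretch of the path in which the bonds change the electronic energy at B3LYP-D3(BJ)/def2-SVP in the gas phase is 11.3 kcal/mol below the complex of the two partners, with N8-C2 at 1.62 Å (bond order 0.86), N7-C1 at 1.50 Å (0.96).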